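The azide `CC[N:9]=[N+:6]=[N-:7]` carries an ethyl group on N9, the nitrogen at one end of its chain; N6 stands in the middle, and N7 is the terminal nitrogen, bonded to N6 alone. The alkyne `c1coc(C[C:8]#[CH:1])n1` has a hydrogen on C1 and, on C8, a methylene group that links the triple bond to an oxazole ring. The methylene carbon stands between that ring and the triple bond. Two orientations are open to this pair. One, drawn as `CC[N:9]=[N+:6]=[N-:7].c1coc(C[C:8]#[CH:1])n1>>CC[n:9]1[n:6][n:7][c:8](Cc2ncco2)[cH:1]1`, forms N9-C1 and N7-C8 and gives `CCn1cc(Cc2ncco2)nn1`; this is the substituted carbon at terminal nitrogen path. The other, drawn as `CC[N:9]=[N+:6]=[N-:7].c1coc(C[C:8]#[CH:1])n1>>CC[n:9]1[n:6][n:7][cH:1][c:8]1Cc1ncco1`, forms N9-C8 and N7-C1 and gives `CC[n:9]1[n:6][n:7][cH:1][c:8]1Cc1ncco1`; this is the substituted carbon at substituted nitrogen path. Both products hold a new ring of five atoms, made of N9, N6, N7, C1 and C8. With C8 bonded to N9, the ethyl group and the methylene-oxazole group stand on neighbouring ring atoms. With C8 bonded to N7, C1 stands between N9 and C8.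

The forecaster reasoned that the methylene-linked oxazole would act mainly as an inductive acceptor and would take up room like a large alkyl group. It expected that the two groups would repel each other at the forming bond when C8 meets N9. The forecaster mistook N7 for the more nucleophilic end of the azide, which is in fact the substituted nitrogen N9, and argued that C8 should be the more electrophilic alkyne carbon. It reasoned that both lines of thought would point to C8 bonding with N7. The forecaster expected that the substituted carbon at terminal nitrogen path would have the lower barrier, and it guessed a value for the gap.

Here the level is ωB97M-V/def2-TZVP//B3LYP-D3(BJ)/def2-SVP in the gas phase, energies are told in electronic energy and a barrier is measured from the separated molecules, save where something else is named. On the two barriers: the blind forecast that the substituted carbon at terminal nitrogen path would have the lower barrier does not hold: the barrier in electronic energy above the separated molecules at ωB97M-V/def2-TZVP//B3LYP-D3(BJ)/def2-SVP in the gas phase on the substituted carbon at substituted nitrogen path, 17.0 kcal/mol, is lower than that on the substituted carbon at terminal nitrogen path, 18.9 kcal/mol. The blind forecast of 1.5 kcal/mol for the gap by which the substituted carbon at terminal nitrogen path would lie below the other, both barriers taken in electronic energy above the separated molecules at ωB97M-V/def2-TZVP//B3LYP-D3(BJ)/def2-SVP in the gas phase, came out 3.4 kcal/mol too large.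

Each path passes through a transition state whose reacting atoms form a ring of five atoms. By bond order is meant the Wiberg bond order in the IAO basis, at B3LYP-D3(BJ)/def2-SVP. Along both paths the computed order of N9-N6, of N6-N7 and of the alkyne bond C1-C8 goes down. The optimised structure of the one orientation has N9-C1 at 2.18 Å and N7-C8 at 2.21 Å at the transition state of the substituted carbon at terminal nitrogen path. N9-C1 has covered 22% of the way to its product bond order, and N7-C8 has covered 21% of the way to its product bond order. At the transition state of the substituted carbon at terminal nitrogen path, N9-C1 and N7-C8 are about equally far along.

The other orientation has N9-C8 at 2.23 Å and N7-C1 at 2.12 Å at the transition state of the substituted carbon at substituted nitrogen path. N9-C8 has covered 21% of the way to its product bond order, and N7-C1 has covered 24% of the way to its product bond order. N7-C1 and N9-C8 are about equally far along at the transition state of the substituted carbon at substituted nitrogen path. Seen along the whole reaction coordinate, the transition state is early in both paths.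

Between the two saddle points, the barrier in electronic energy above the separated molecules at ωB97M-V/def2-TZVP//B3LYP-D3(BJ)/def2-SVP in the gas phase of the substituted carbon at substituted nitrogen path lies 1.9 kcal/mol below that of the substituted carbon at terminal nitrogen path. The substituted carbon at substituted nitrogen path is favoured over the substituted carbon at terminal nitrogen path, of the paths computed.

What separates the saddle points? On the distances, N9-C8 at the transition state of the substituted carbon at substituted nitrogen path, 2.23 Å, is longer than N7-C1, 2.12 Å. The two products offer a further comparison. The reaction energy in electronic energy between the separate, relaxed molecules of the two sides at ωB97M-V/def2-TZVP//B3LYP-D3(BJ)/def2-SVP in the gas phase on the substituted carbon at terminal nitrogen path, -78.1 kcal/mol, and that on the substituted carbon at substituted nitrogen path, -78.1 kcal/mol, are about the same. Last comes the pair of barriers from the geometry calculation: the barrier in electronic energy above the separated molecules at B3LYP-D3(BJ)/def2-SVP in the gas phase on the substituted carbon at substituted nitrogen path, 10.2 kcal/mol, is lower than that on the substituted carbon at terminal nitrogen path, 13.4 kcal/mol.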